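`[CH2:1]=[S+:4][O-:9].C[C:8]#[C:7]c1c(F)c(F)c(F)c(F)c1F`

C1-C7 and O9-C8 are the bonds you have to make in `[CH2:1]=[S+:4][O-:9].C[C:8]#[C:7]c1c(F)c(F)c(F)c(F)c1F>>C[C:8]1=[C:7](c2c(F)c(F)c(F)c(F)c2F)[CH2:1][S:4][O:9]1`.

The step drawn here, read from left to right, is a 1,3-dipolar cycloaddition of a sulfine (a thiocarbonyl oxide) to an alkyne.

What are you looking at on the left? One molecule is the sulfine, a chain of three heavy atoms: C1, a methylene carbon carrying two hydrogens, is double-bonded to S4, and S4 carries O9. The formal charges are drawn on that chain, plus on S4 and minus on O9. The other molecule is the alkyne, with C7 and C8 joined by a triple bond. What sits on those two carbons? C8 carries a methyl group and C7 carries a pentafluorophenyl group. The two ends of the alkyne are different, and you have to read which end meets which. The labels tell you: the methylene carbon C1 bonds to C7, the carbon with the aryl ring, and O9 bonds to C8, the carbon with the methyl group. What happens to the bonds already there? C1-S4 drops to a single bond, and C7-C8 drops to a double bond. On the right stands a neutral five-membered ring that holds sulfur and oxygen side by side.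

One level serves throughout, B3LYP-D3(BJ)/def2-SVP, and the energies are electronic; no structure was relaxed in a solvent model: each such model acts on the gas-phase geometries as they are; each barrier stands above the separated molecules. This step's barrier is 12.0 kcal/mol in the gas phase and 15.3 kcal/mol in a conductor-like polarizable continuum model of acetonitrile: a change of +3.3 kcal/mol. Among the steps counted for the class, 695 in all, the median shift of the barrier is +3.1 kcal/mol; eight of ten lie between +1.5 kcal/mol and +4.2 kcal/mol; this step belongs to those counted and lies within that span. As for a further step of this class, its barrier in the gas phase plus 3.1 kcal/mol stands for the one in the conductor-like model of acetonitrile, the margin being 1.6 kcal/mol, the span's greatest distance from the median; what the margin covers is the shift's spread among the counted steps, not a model's error; more than half of the median shift is margin here (1.6 kcal/mol of 3.1 kcal/mol): the direction carries to a further step, the size much less so. On the present step 12.0 kcal/mol plus 3.1 kcal/mol comes out at 15.1 kcal/mol; in the conductor-like model of acetonitrile the calculation finds 15.3 kcal/mol; the gap, 0.2 kcal/mol, lies inside the margin; had nothing been added, 3.3 kcal/mol would lie between the two. The def2-SVP basis is too small for the bonds of oxidised sulfur. On the same geometries the more reliable ωB97M-V/def2-TZVP gives this step a gas-phase barrier of 22.0 kcal/mol.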